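The bonds to be made in `C/[N:7]=[N+:9](\C)[N-:2]c1ccccc1F.C[C:5]#[CH:4]>>C[N:7]1[N:9](C)[N:2](c2ccccc2F)[CH:4]=[C:5]1C` are N7-C5 and N2-C4, and no bond is drawn as breaking. In the three-nitrogen chain, N9 carries a formal positive charge and N2 a formal negative charge; N7 and N9 each bear a methyl group, and N2 bears the fluorophenyl ring. In the alkyne, C5 bears the methyl group and C4 a hydrogen. N7-N9 drops to a single bond and C5-C4 drops to a double bond. The product is drawn without formal charges, and its ring has five atoms: N7, N9, N2, C4 and C5. As drawn, from left to right, this step is a 1,3-dipolar cycloaddition of an azimine to an alkyne.

How high is the barrier of this step? From which starting point is it counted, and how far does its value move with the method and with the surrounding medium? Throughout, energies are given in electronic energy at ωB97M-V/def2-TZVP//B3LYP-D3(BJ)/def2-SVP in the gas phase, unless something else is named, and a barrier is counted from the separated molecules. In the calculation, the step has a 16.5 kcal/mol barrier in electronic energy above the separated molecules at ωB97M-V/def2-TZVP//B3LYP-D3(BJ)/def2-SVP in the gas phase. The two molecules also form a complex, a minimum of its own at the reactant end of the path. The same saddle point then carries a 21.4 kcal/mol barrier in electronic energy above the complex of the two partners at ωB97M-V/def2-TZVP//B3LYP-D3(BJ)/def2-SVP in the gas phase. How far apart do the two zeros lie? Counted from the complex of the two partners the barrier in electronic energy at B3LYP-D3(BJ)/def2-SVP in the gas phase is 6.4 kcal/mol higher than counted from the separated molecules. One caution: in a basis of this size each partner borrows the other's basis functions once the two are close, which lowers the complex and the transition state by a few kcal/mol against the separated molecules (basis-set superposition).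

The next question concerns the method alone, with the structures held as they are. The barrier in electronic energy above the separated molecules in the gas phase, always with the saddle point and the minima on both sides as optimised at B3LYP-D3(BJ)/def2-SVP, comes to 13.1 kcal/mol at B3LYP-D3(BJ)/def2-SVP, 17.3 kcal/mol at B3LYP-D3(BJ)/def2-TZVP, 15.7 kcal/mol at PBE0-D3(BJ)/def2-TZVP, 15.9 kcal/mol at ωB97X-D/def2-SVP and 16.5 kcal/mol at ωB97M-V/def2-TZVP. Each shift starts from the value at the method of the geometries: in electronic energy in the gas phase, the change from B3LYP-D3(BJ)/def2-SVP to B3LYP-D3(BJ)/def2-TZVP//B3LYP-D3(BJ)/def2-SVP raises the barrier, counted from the separated molecules, by 4.2 kcal/mol. Likewise, in electronic energy in the gas phase, the change from B3LYP-D3(BJ)/def2-SVP to PBE0-D3(BJ)/def2-TZVP//B3LYP-D3(BJ)/def2-SVP raises the barrier, counted from the separated molecules, by 2.6 kcal/mol. In the same way, in electronic energy in the gas phase, the change from B3LYP-D3(BJ)/def2-SVP to ωB97X-D/def2-SVP//B3LYP-D3(BJ)/def2-SVP raises the barrier, counted from the separated molecules, by 2.8 kcal/mol.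

The last variation is the surrounding medium, and each of the two media comes in two continuum models. Going from the gas phase to a conductor-like polarizable continuum model of toluene at B3LYP-D3(BJ)/def2-SVP, in electronic energy, raises the barrier, counted from the separated molecules, by 1.6 kcal/mol, and going from the gas phase to the SMD (solvation model based on density) continuum model of toluene at B3LYP-D3(BJ)/def2-SVP, in electronic energy, raises the barrier, counted from the separated molecules, by 1.2 kcal/mol. Next, going from the gas phase to a conductor-like polarizable continuum model of acetonitrile at B3LYP-D3(BJ)/def2-SVP, in electronic energy, raises the barrier, counted from the separated molecules, by 2.9 kcal/mol, and going from the gas phase to the SMD (solvation model based on density) continuum model of acetonitrile at B3LYP-D3(BJ)/def2-SVP, in electronic energy, raises the barrier, counted from the separated molecules, by 2.4 kcal/mol.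

Where does the step lead? The path ends at the closed ring `CC1=CN(c2ccccc2F)N(C)N1C`. The calculation gives a reaction energy in electronic energy between the minima at the two ends of the path at ωB97M-V/def2-TZVP//B3LYP-D3(BJ)/def2-SVP in the gas phase that comes to -45.6 kcal/mol. It also gives a reaction energy in electronic energy between the minima at the two ends of the path at B3LYP-D3(BJ)/def2-SVP in the gas phase that comes to -42.8 kcal/mol.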